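The forecaster could see the drawn structures, the list of bonds that change, the level and the medium; no computed number was at hand. The reactant `N[C:5]1([CH:1]=[CH2:4])[O:6][C:7]1(O)[CH3:8]` holds a three-membered ring of C5, O6 and C7. C5 carries an amino group and the vinyl group made of C1 and C4, while C7 carries a hydroxyl group and the methyl carbon C8. In the product `N/[C:5](=[CH:1]/[CH2:4][CH3:8])[C:7](O)=[O:6]` the small ring is gone. C5-O6 breaks, C8-C7 breaks and C4-C8 forms, so the methyl group leaves C7 and ends on the terminal vinyl carbon. C7 becomes the carbon of a carboxylic acid group, and the amino group stands on a carbon-carbon double bond.

The forecaster reasoned that a saturated methyl carbon is a poor migrating group. It reasoned that such a carbon has neither a lone pair nor a pi system with which to bridge its two partners, so the transition state should carry a half-bonded methyl carbon at long distances from both. The opening of the small ring and the developing carbonyl group were expected to weaken the bond from C7 to the methyl carbon, and the amino group was expected to stabilise positive character at C5 and, mistakenly, at C1, the middle carbon of the allyl unit; C5 would share such a charge with C4 instead. The forecaster judged that these helps would offset the cost of a near-free methyl group only in part. The product was expected to be the more stable species, yet the forecaster concluded that the climb would still be demanding. For the geometry, the forecaster argued that breaking and making at a methyl carbon should go hand in hand, so the methyl group should sit roughly midway between C7 and C4. The breaking bond was expected to be stretched, and the forming bond was expected to be the longer of the two. The transition state was guessed to be central.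

In the calculation the reacting atoms form a ring of six atoms at the saddle point. On the side of the departing methyl group, the optimised structure has C8-C7 measuring 1.51 Å at the reactant end of the path and C8-C7 measuring 2.09 Å at the transition state. The forecast of 2.10 Å for C8-C7 came out 0.01 Å too long, which counts as a hit. On the side of the vinyl terminus the same structure shows C4-C8 measuring 2.35 Å, to be set beside C4-C8 measuring 1.53 Å at the product end of the path. Regarding this new contact, the blind forecast of 2.15 Å for C4-C8 at the transition state came out 0.20 Å too short. The ring bond to oxygen goes from C5-O6 measuring 1.47 Å at the reactant end of the path to C5-O6 measuring 2.31 Å at the transition state.

How far has each bond come at this point? For what follows, the charges are IAO charges and the bond orders are of Wiberg's kind, in the IAO basis, at B3LYP-D3(BJ)/def2-SVP. By that count, C5-O6 has made 91% of its change in bond order at the transition state, and C8-C7 has made 55% of its change in bond order. For the forming bond, C4-C8 has made 33% of its change in bond order. Over all three, the three forming and breaking bonds have made 60% of their change in bond order on average. On the place of the saddle point along the path: the blind forecast that the transition state would be central holds: the saddle point is central.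

There remains the height of the climb. As a convention, the level is ωB97M-V/def2-TZVP//B3LYP-D3(BJ)/def2-SVP in the gas phase and the energies are given in electronic energy, unless something else is named; a barrier is counted from the minimum at the reactant end of the path. The step ends with a -30.6 kcal/mol reaction energy in electronic energy between the minima at the two ends of the path at ωB97M-V/def2-TZVP//B3LYP-D3(BJ)/def2-SVP in the gas phase. The geometry level itself yields a 60.7 kcal/mol barrier in electronic energy above the minimum at the reactant end of the path at B3LYP-D3(BJ)/def2-SVP in the gas phase. A second functional returns a 72.1 kcal/mol barrier in electronic energy above the minimum at the reactant end of the path at M06-2X/def2-TZVP//B3LYP-D3(BJ)/def2-SVP in the gas phase. The reference treatment arrives at a 70.2 kcal/mol barrier in electronic energy above the minimum at the reactant end of the path at ωB97M-V/def2-TZVP//B3LYP-D3(BJ)/def2-SVP in the gas phase. The blind forecast of 48.0 kcal/mol for the barrier in electronic energy above the minimum at the reactant end of the path at ωB97M-V/def2-TZVP//B3LYP-D3(BJ)/def2-SVP in the gas phase came out 22.2 kcal/mol too low.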